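The question is how high the barrier stands and what the transition state looks like for the step `C/[CH:8]=[CH:3]/[CH:4]=[CH2:7].O=C1C=CC(=O)[CH:9]=[C:6]1Br>>C[C@@H:8]1[CH:3]=[CH:4][CH2:7][C@H:9]2C(=O)C=CC(=O)[C@@:6]12Br`.

The forecaster reasoned that the two carbonyl groups beside the bromine-bearing double bond should pull electron density away and make that bond a good acceptor. It reasoned that the bromine on C6 should lower the acceptor orbital further and make C6 the more electrophilic end, but it was probably mistaken about that end, which is more likely the hydrogen-bearing C9. The methyl group on C8 was thought to be a mild donor that should raise the donor orbital of the diene. The forecaster concluded that the electronic demand of the two molecules should be complementary, and that this should keep the barrier down.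

The forecaster expected the two forming bonds to be clearly unequal at the transition state. It argued that C7-C9 should be the shorter one because a methylene end would approach a carbon bearing only hydrogen with little hindrance. C8-C6 would have to build a quaternary centre from the methyl-bearing end and the bromine-bearing carbon, and the forecaster expected that bond to stay much longer. The forecaster argued that the larger acceptor coefficient it assumed on C6 should push that bond out further, which is mistaken, since a larger coefficient favours a shorter forming bond. The forecaster judged that the transition state should be early because both distances should remain distant from their product values. It reasoned that the diene should only be starting to lose its conjugation, and that an exergonic reaction should have such an early saddle.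

The step drawn here, read from left to right, is a Diels-Alder reaction.

Partner A is `[CH2:7]=[CH:4]/[CH:3]=[CH:8]/C`, which bears C3, C4, C7 and C8, and partner B is `O=C1C=CC(=O)[C:6](Br)=[CH:9]1`, which bears C6 and C9. C7 is the methylene end of the chain and C8 is the end that carries the methyl group. C9 carries a hydrogen, C6 carries the bromine, and each is bonded to a carbonyl carbon of the six-membered ring. Two bonds form, C7-C9 and C8-C6, while C4-C3 rises to a double bond and C7-C4, C3-C8 and C9-C6 each drop to a single bond. The product therefore has a new six-membered ring, fused to the old one at C9-C6, with the bromine on C6 at the ring junction and the methyl group on C8 next to it. The two carbonyl groups and the ring double bond between them are drawn alike on both sides of the arrow.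

The lengths of the two forming bonds at the saddle point are the next thing to settle. The optimised structure has C7-C9 at 1.98 Å at the transition state, and the forecast of 2.08 Å for C7-C9 proved 0.10 Å too long, which counts as a hit. Across the forming ring stands C8-C6 at 2.69 Å. The forecast of 2.62 Å for C8-C6 proved 0.07 Å too short, which counts as a hit. For comparison, the path ends with C7-C9 at 1.53 Å at the product end of the path and C8-C6 at 1.56 Å.

Energies come next. Unless something else is named, an energy here is a free energy (harmonic, 1 atm) at ωB97M-V/def2-TZVP on geometries from B3LYP-D3(BJ)/def2-SVP in the gas phase and a barrier is counted from the separated molecules. The transition state computed for this step is the exo one; the endo one lies lower in energy. The price of reaching the saddle point can be split between the two partners and their contact. The 19.6 kcal/mol of electronic energy to distort partner A, the 12.8 kcal/mol of electronic energy to distort partner B and the electronic interaction energy of -25.7 kcal/mol between them add up to the barrier of 6.7 kcal/mol in electronic energy above the separated molecules at B3LYP-D3(BJ)/def2-SVP in the gas phase. The height of the pass comes out as a 30.2 kcal/mol barrier above the separated molecules, in free energy (harmonic, 1 atm) at ωB97M-V/def2-TZVP//B3LYP-D3(BJ)/def2-SVP in the gas phase: the blind forecast of 27.0 kcal/mol for the barrier in free energy (harmonic, 1 atm) above the separated molecules at ωB97M-V/def2-TZVP//B3LYP-D3(BJ)/def2-SVP in the gas phase proved 3.2 kcal/mol too low. For the step as a whole the calculation has a -23.6 kcal/mol reaction energy between the separate, relaxed molecules of the two sides, in free energy (harmonic, 1 atm) at ωB97M-V/def2-TZVP//B3LYP-D3(BJ)/def2-SVP in the gas phase.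

The orbitals of the two separate molecules are the next point. Partner A has the HOMO of partner A at -6.2 eV at B3LYP-D3(BJ)/def2-SVP and the LUMO of partner A at -0.8 eV at B3LYP-D3(BJ)/def2-SVP. Partner B has the HOMO of partner B at -7.7 eV at B3LYP-D3(BJ)/def2-SVP and the LUMO of partner B at -3.9 eV at B3LYP-D3(BJ)/def2-SVP. Between the two, the gap from the HOMO of partner A to the LUMO of partner B at B3LYP-D3(BJ)/def2-SVP, 2.3 eV, is smaller than the gap from the HOMO of partner B to the LUMO of partner A at B3LYP-D3(BJ)/def2-SVP, 6.9 eV.

The remaining question is how far the electrons and the bonds have travelled at the saddle point. By bond order is meant the Wiberg bond order in the IAO basis, by charge the IAO charge, at B3LYP-D3(BJ)/def2-SVP. Partner A has given up 0.25 e of charge at the transition state, and partner B has taken up 0.25 e of charge at the transition state. Along the chain of partner A the saddle point shows a bond order of 1.40 for C4-C3 at the transition state, a bond order of 1.37 for C7-C4 and a bond order of 1.50 for C3-C8. The ring of partner B contributes a bond order of 1.34 for C9-C6. C7-C9 stands at 51% of its change in bond order, and C8-C6 stands at 19% of its change in bond order. On average the two forming bonds stand at 35% of their change in bond order. The blind forecast that the transition state would be early holds: this is an early transition state.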